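`C=[CH:1][NH:5][C:3](=C)[OH:4]`

Trust the drawing to begin with, and only the drawing. N5 carries two carbons and one hydrogen. C1 is a vinyl carbon, joined to N5 and doubly bonded to a methylene end. C3 sits on the other side of N5, with a methylene end of its own and the hydroxyl oxygen O4. Along the chain O4, C3, N5, C1, only C3 and N5 lie between the oxygen and the vinyl carbon. The reaction as drawn is `C=[CH:1][NH:5][C:3](=C)[OH:4]>>C=[CH:1][OH:4].C=[C:3]=[NH:5]`. Bond by bond: C1-O4 forms, N5-C1 breaks, C3-O4 breaks, and N5-C3 rises to a double bond. One molecule leaves as two, and the reacting atoms C1, N5, C3 and O4 form a ring of four atoms at the transition state.

From the structures the forecaster reasoned that a forbidden four-centre exchange would offer no low-energy route. It expected the products to lie above the reactant, and it concluded that this would push the transition state to a late position. The forecaster mistakenly argued that the nitrogen lone pair would weaken N5-C1, which it in fact strengthens by conjugation with the vinyl group, and inferred that this bond should loosen first. O4 should then bind C1 as N5 recedes. The forecaster pictured a path in two stages: vinyl migration from nitrogen to oxygen, then fragmentation of C3-O4.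

Energies need a reference: the level is B3LYP-D3(BJ)/def2-SVP in the gas phase and the energies are given in electronic energy, unless something else is named; a barrier is counted from the minimum at the reactant end of the path. Bond orders need one too: the charges are IAO charges and the bond orders are of Wiberg's kind, in the IAO basis.

Start with C1 and O4: how far apart are they? 1% into the stretch of the path in which the bonds change, the electronic energy at B3LYP-D3(BJ)/def2-SVP in the gas phase stands at 22.6 kcal/mol above the minimum at the reactant end of the path; C1-O4 is 2.29 Å long (bond order 0.02), N5-C1 is 1.45 Å long (1.00), C3-O4 is 1.36 Å long (1.03).

How high is the pass? The climb comes out as a 92.9 kcal/mol barrier in electronic energy above the minimum at the reactant end of the path at B3LYP-D3(BJ)/def2-SVP in the gas phase. Beside it stands a 90.8 kcal/mol barrier in electronic energy above the minimum at the reactant end of the path at ωB97M-V/def2-TZVP//B3LYP-D3(BJ)/def2-SVP in the gas phase. The blind forecast of 52.0 kcal/mol for the barrier in electronic energy above the minimum at the reactant end of the path at B3LYP-D3(BJ)/def2-SVP in the gas phase came out 40.9 kcal/mol too low.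

Where does the transition state lie? The transition state comes at 54% of the stretch of the path in which the bonds change. What do C1-O4, N5-C1 and C3-O4 look like there? 54% into the stretch of the path in which the bonds change, the electronic energy at B3LYP-D3(BJ)/def2-SVP in the gas phase stands at 92.9 kcal/mol above the minimum at the reactant end of the path; C1-O4 is 1.63 Å long (bond order 0.63), N5-C1 is 1.95 Å long (0.43), C3-O4 is 1.51 Å long (0.75). The blind forecast that the transition state would be late does not hold: judged by how far the bond changes have come, the transition state is central.

Do the bonds change together or one after the other? N5-C1 reaches half of its change at 48% of the stretch of the path in which the bonds change, and C1-O4 reaches half of its change at 50% of that stretch. C3-O4 reaches half of its change at 68% of that stretch. N5-C1 is further along than C3-O4 at the transition state. The blind forecast that the path would run in two stages does not hold: the path runs in one stage. Now the sequence of N5-C1 and C1-O4. The forecast that N5-C1 would change before C1-O4 along the path stays open: the calculation does not settle it.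

What remains of N5-C1 and C3-O4 at the close of the stretch? 100% into the stretch of the path in which the bonds change, the electronic energy at B3LYP-D3(BJ)/def2-SVP in the gas phase stands at 49.7 kcal/mol above the minimum at the reactant end of the path; C1-O4 is 1.37 Å long (bond order 1.03), N5-C1 is 2.49 Å long (0.03), C3-O4 is 2.14 Å long (0.09). At 100% of that stretch the path is not yet at its end: the energy there lies 20.1 kcal/mol above the minimum at the product end of the path. The calculation gives a reaction energy of 29.6 kcal/mol in electronic energy between the minima at the two ends of the path at B3LYP-D3(BJ)/def2-SVP in the gas phase.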